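`C[c:3]1c(=O)o[cH:1][cH:9][cH:7]1.FC(F)(F)[C:4]#[CH:2]>>C[C@:3]12C(=O)O[C@H:1]([CH:9]=[CH:7]1)[C:4](C(F)(F)F)=[CH:2]2`

`C[c:3]1c(=O)o[cH:1][cH:9][cH:7]1.CO[C:4]#[CH:2]>>CO[C:4]1=[CH:2][C@@:3]2(C)C(=O)O[C@@H:1]1[CH:9]=[CH:7]2`

Each of the two reactions drawn here, read from left to right, is a Diels-Alder reaction of a 2-pyrone with an alkyne.

Both the trifluoromethyl member and the methoxy member start from the same pyrone, a six-membered ring of five carbons and one oxygen. C3 carries a methyl group and sits beside the ring's carbonyl carbon. The ring oxygen links that carbonyl carbon to C1, and C1, C9 and C7 each carry one hydrogen, with C7 bonded back to C3. The partner in both is a terminal alkyne, with hydrogen on C2 and the varied group on C4. Two bonds form, C3-C2 and C1-C4, and no bond breaks as drawn. C3-C7 and C9-C1 drop to single bonds, C7-C9 rises to a double bond, and the triple bond C2-C4 becomes a double bond. The one group changed is the substituent on C4: a trifluoromethyl group in the trifluoromethyl member, and a methoxy group, attached through its oxygen, in the methoxy member. It stands directly on a reacting atom, one that gains a bond. Each product is a bridged bicyclic lactone with C3 and C1 as bridgeheads, joined by the lactone unit, by C7-C9 and by C2-C4. The methyl group remains on C3 and the varied group on C4, beside C1.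

Gaps of 1.0 kcal/mol or less are left uncalled; one set of geometries, from B3LYP-D3(BJ)/def2-SVP, serves both kinds of energy, and the harmonic frequencies come from there too; the barriers are told at B3LYP-D3(BJ)/def2-SVP, in the gas phase, all of them; either member's barrier starts from the separated molecules; the zero-point-corrected energy is the electronic energy plus the zero-point energy of the harmonic vibrations.

In electronic energy one finds a barrier of 14.4 kcal/mol for the trifluoromethyl member and of 17.9 kcal/mol for the methoxy member; the trifluoromethyl member's is the lower by 3.5 kcal/mol.

For the trifluoromethyl member the barrier in the zero-point-corrected energy is 15.1 kcal/mol, for the methoxy member it is 18.5 kcal/mol; between the two lies a gap of 3.4 kcal/mol, the trifluoromethyl member being the lower.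

The trifluoromethyl member's barrier moves by +0.7 kcal/mol from electronic energy to the zero-point-corrected energy, the methoxy member's by +0.6 kcal/mol; with its sign, as the methoxy member's barrier less the trifluoromethyl member's, the gap reads +3.5 kcal/mol and then +3.4 kcal/mol: a move of 0.1 kcal/mol.

For the 533 pairs counted in this class, which 315 reactions make up, a single barrier moves by a median of 0.7 kcal/mol, the gap of a pair by a median of 0.2 kcal/mol, signs left aside; eight of ten gaps keep within 0.3 kcal/mol; of the 344 pairs whose gap is called in electronic energy, the order is kept in the zero-point-corrected energy by 336, turned round by none and too close to call for 8; this pair is one of those counted.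

For a further pair of this class, the gap in electronic energy stands for the gap in the zero-point-corrected energy, give or take 0.3 kcal/mol in eight cases of ten; a single barrier is another matter: its median move, 0.7 kcal/mol, is at least twice the gap's, 0.2 kcal/mol; the 0.3 kcal/mol comes from the spread of the gaps' moves and holds nothing of the error of the harmonic treatment.

This pair's own move of the gap, 0.1 kcal/mol, lies within the 0.3 kcal/mol of eight in ten; the order of the two holds, with the trifluoromethyl member the lower in electronic energy as in the zero-point-corrected energy.

How often such an estimate holds was counted on some computed cases of the class; for further cases it may hold less often.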